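Start with what sits where in `COc1ccc(/[N:3]=[CH:4]/[CH:1]=[C:6](/C)[CH3:5])cc1>>COc1ccc([NH:3]/[CH:4]=[CH:1]\[C:6](C)=[CH2:5])cc1`. On the left, N3 carries a methoxyphenyl ring and is double bonded to C4. C4 holds one hydrogen and is joined to C1, and C1 is double bonded to C6. C6 carries two methyl groups, and one of them is C5, which holds H5. On the right, the former H5 sits on N3 and C5 has become a methylene end on C6. H5-N3 forms and H5-C5 breaks. C5-C6 and C1-C4 each rise to a double bond, while C6-C1 and C4-N3 each drop to a single bond.

The step drawn here, read from left to right, is a [1,5] sigmatropic shift of hydrogen from a methyl group, cis to the imine carbon and facing the lone pair of nitrogen, to the nitrogen of a 1-azadiene, giving a dienamine.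

The forecaster reasoned that the carbon-hydrogen bond had to stretch well before the new bond was made. It also reasoned that the ring had to flatten. Nitrogen at the receiving end should ease this somewhat, since it would take up hydrogen better than carbon and the new bond to it would be strong. The forecaster mistook the methoxyphenyl group, which is bonded directly to N3, for a remote one and judged it to have a slight effect. It reasoned that allylic stabilization in the product would mildly weaken the breaking bond.

For the end of the step, the forecaster assumed that an imine would be more stable than its enamine form. It also reasoned that the product would trade a trisubstituted alkene for a terminal methylene and a cis double bond. The conjugated dienamine should pay back part of that cost, so the step was expected to run mildly uphill.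

Energies are given in electronic energy at ωB97M-V/def2-TZVP//B3LYP-D3(BJ)/def2-SVP in the gas phase, unless something else is named, and a barrier is counted from the reactant at its lowest located minimum.

The step has to clear a barrier in electronic energy above the reactant at its lowest located minimum at ωB97M-V/def2-TZVP//B3LYP-D3(BJ)/def2-SVP in the gas phase that comes to 28.9 kcal/mol. The blind forecast of 33.0 kcal/mol for the barrier in electronic energy above the reactant at its lowest located minimum at ωB97M-V/def2-TZVP//B3LYP-D3(BJ)/def2-SVP in the gas phase was 4.1 kcal/mol too high.

Now keep the structures and change only the method. Keeping the structures of the saddle point and of the minima on both sides as B3LYP-D3(BJ)/def2-SVP gave them, the barrier in electronic energy above the reactant at its lowest located minimum in the gas phase is 25.8 kcal/mol at B3LYP-D3(BJ)/def2-SVP, 27.3 kcal/mol at B3LYP-D3(BJ)/def2-TZVP, 30.6 kcal/mol at M06-2X/6-31G(d), 28.2 kcal/mol at ωB97X-D/6-311+G(d,p) and 28.9 kcal/mol at ωB97M-V/def2-TZVP. Each of these methods can be set beside the one that supplied the geometries. To begin, going from B3LYP-D3(BJ)/def2-SVP to B3LYP-D3(BJ)/def2-TZVP//B3LYP-D3(BJ)/def2-SVP, in electronic energy in the gas phase, raises the barrier, counted from the reactant at its lowest located minimum, by 1.5 kcal/mol. Next, going from B3LYP-D3(BJ)/def2-SVP to M06-2X/6-31G(d)//B3LYP-D3(BJ)/def2-SVP, in electronic energy in the gas phase, raises the barrier, counted from the reactant at its lowest located minimum, by 4.8 kcal/mol. And going from B3LYP-D3(BJ)/def2-SVP to ωB97X-D/6-311+G(d,p)//B3LYP-D3(BJ)/def2-SVP, in electronic energy in the gas phase, raises the barrier, counted from the reactant at its lowest located minimum, by 2.4 kcal/mol.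

Where does the step lead? The path ends at a reaction energy in electronic energy between the minima at the two ends of the path at ωB97M-V/def2-TZVP//B3LYP-D3(BJ)/def2-SVP in the gas phase that comes to 3.3 kcal/mol. The same two ends stand at a reaction energy in electronic energy between the minima at the two ends of the path at B3LYP-D3(BJ)/def2-SVP in the gas phase that comes to 2.6 kcal/mol. The calculation also has a reaction energy in electronic energy between the separate, relaxed molecules of the two sides at ωB97M-V/def2-TZVP//B3LYP-D3(BJ)/def2-SVP in the gas phase that comes to 2.8 kcal/mol. The blind forecast of 4.0 kcal/mol for the reaction energy in electronic energy between the separate, relaxed molecules of the two sides at ωB97M-V/def2-TZVP//B3LYP-D3(BJ)/def2-SVP in the gas phase was 1.2 kcal/mol too high, which counts as a hit.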